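Start with what the forecaster could see, and what not. It had the two drawn molecules, the bonds that change and the question asked; it had no number of the calculation. You have the same drawings: partner A is `[CH:5]#[N+:8][NH-:3]`, which bears N3, C5 and N8, and partner B is `C/[CH:1]=[CH:2]\OC`, which bears C1 and C2. Two bonds form, C5-C1 and N3-C2, and the product `CO[C@H:2]1[NH:3][N:8]=[CH:5][C@H:1]1C` is a five-membered ring with the methoxy group on C2 and the methyl group on C1.

How did the reasoning go from there? The forecaster reasoned that the methoxy oxygen pushes electron density onto C1 and lets C2 carry positive character. It pictured C5 as the electrophilic end of the three-atom unit, so C5 was expected to reach for C1 while N3 would close onto C2. The bond from N3 to C2 was expected to trail and still be long at the transition state, because the forecaster thought the oxygen would stabilise a developing positive charge on C2. On the barrier, the forecaster argued that the unsubstituted three-atom unit should be very reactive toward this alkene, so the electronic climb should be small. It reasoned that the free energy cost would come chiefly from two molecules losing their freedom of motion on becoming one. The forecaster judged the reaction strongly exothermic, since two pi bonds would become two sigma bonds in an unstrained ring, and from that it expected a transition state with both new bonds still long.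

Now to the calculation, and geometry comes before energy. What does the saddle point look like? The reacting atoms form a ring of five atoms, and the vibrational analysis gives a single imaginary frequency of 317i cm-1. The optimised structure has C5-C1 at 2.17 Å at the transition state. On that carbon-carbon distance, the forecast of 2.20 Å for C5-C1 came out 0.03 Å too long, which counts as a hit. And the other new bond? You find N3-C2 at 2.75 Å. The forecast of 2.60 Å for N3-C2 came out 0.15 Å too short, which counts as a hit. For scale, the closed ring shows C5-C1 at 1.51 Å at the product end of the path and N3-C2 at 1.46 Å.

How far have the bonds come? A convention is needed here: bond orders are Wiberg bond orders in the IAO basis and charges are IAO charges, at B3LYP-D3(BJ)/def2-SVP. With that settled, C5-C1 stands at 30% of its change in bond order at the transition state, and N3-C2 stands at 13% of its change in bond order. Over the pair, the two forming bonds have made 22% of their change in bond order on average. As to where the saddle point lies on the path, the blind forecast that the transition state would be early holds: the transition state is early.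

Which way does charge move between the two molecules? In the calculation, partner B has given up 0.13 e of charge at the transition state. The orbital gaps can be set beside this: the gap from the HOMO of partner A to the LUMO of partner B at B3LYP-D3(BJ)/def2-SVP, 7.4 eV, is larger than the gap from the HOMO of partner B to the LUMO of partner A at B3LYP-D3(BJ)/def2-SVP, 5.2 eV.

How high is the climb? Before any energy, the convention: energies are given in free energy (harmonic, 1 M) at ωB97M-V/def2-TZVP//B3LYP-D3(BJ)/def2-SVP in the gas phase, unless something else is named, and a barrier is counted from the separated molecules. The electronic part can be split into pieces for each molecule: the electronic distortion energy of partner B at B3LYP-D3(BJ)/def2-SVP in the gas phase, 4.0 kcal/mol, is smaller than that of partner A, 12.1 kcal/mol. Against this stands an electronic interaction energy of -13.2 kcal/mol between the two distorted partners at the transition state at B3LYP-D3(BJ)/def2-SVP in the gas phase. The ring closure itself comes with a -52.2 kcal/mol reaction energy in free energy (harmonic, 1 M) between the separate, relaxed molecules of the two sides at ωB97M-V/def2-TZVP//B3LYP-D3(BJ)/def2-SVP in the gas phase. For the climb you get a barrier of 19.3 kcal/mol in free energy (harmonic, 1 M) above the separated molecules at ωB97M-V/def2-TZVP//B3LYP-D3(BJ)/def2-SVP in the gas phase. Set against this value, the blind forecast of 17.0 kcal/mol for the barrier in free energy (harmonic, 1 M) above the separated molecules at ωB97M-V/def2-TZVP//B3LYP-D3(BJ)/def2-SVP in the gas phase came out 2.3 kcal/mol too low.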